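What is the barrier of the step `COC(OC)[C@:2]([CH:1](OC)OC)([O-:6])[CH:8]=[O:7]>>COC(OC)[C:2](=[O:6])[C@@H:8]([CH:1](OC)OC)[O-:7]`, and which numbers can stand for it?

The new bond C1-C8 forms and C2-C1 breaks. C1 is the carbon of a dimethoxymethyl group. In the reactant it is bonded to C2, which also carries O6 with its formal negative charge, a second dimethoxymethyl group and the formyl carbon C8. In the product C1 is bonded to C8, which now carries a hydrogen and O7. O6-C2 rises to a double bond and C8-O7 drops to a single bond, so the formal negative charge passes from O6 to O7.

The step drawn here, read from left to right, is an alpha-ketol rearrangement of an alkoxide, a carbon group passing from the carbinol carbon to the carbonyl carbon.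

One saddle point can be quoted as several numbers, all correct. How high does it lie above the reactant? How far does the number move from one kind of energy to the next? What do other levels of theory give on the same geometries? And where does the step lead?

For the answer, read every energy as electronic energy at ωB97M-V/def2-TZVP on geometries from B3LYP-D3(BJ)/ma-def2-SVP (with p functions on hydrogen) in a conductor-like polarizable continuum model of water unless the sentence names something else, and every barrier as measured from the reactant at its lowest located minimum; the geometries were optimised in that medium too. The starting figure from the calculation is a barrier in electronic energy above the reactant at its lowest located minimum at ωB97M-V/def2-TZVP//B3LYP-D3(BJ)/ma-def2-SVP (with p functions on hydrogen) in a conductor-like polarizable continuum model of water that comes to 24.9 kcal/mol.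

Now the kinds of energy, one at a time. Zero-point energy comes next, with a barrier in electronic energy with zero-point energy above the reactant at its lowest located minimum at ωB97M-V/def2-TZVP//B3LYP-D3(BJ)/ma-def2-SVP (with p functions on hydrogen) in a conductor-like polarizable continuum model of water that comes to 24.1 kcal/mol. Enthalpy then gives a barrier in enthalpy above the reactant at its lowest located minimum at ωB97M-V/def2-TZVP//B3LYP-D3(BJ)/ma-def2-SVP (with p functions on hydrogen) in a conductor-like polarizable continuum model of water that comes to 23.9 kcal/mol. Harmonic free energy brings a barrier in free energy (harmonic, 1 atm) above the reactant at its lowest located minimum at ωB97M-V/def2-TZVP//B3LYP-D3(BJ)/ma-def2-SVP (with p functions on hydrogen) in a conductor-like polarizable continuum model of water that comes to 24.5 kcal/mol.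

The treatment of low modes after Grimme gives each vibration an entropy between that of a harmonic oscillator and that of a free rotor, nearer the rotor the softer the vibration, while zero-point energy and enthalpy stay harmonic. With this treatment the computed value is a barrier in free energy (low modes after Grimme, 1 atm) above the reactant at its lowest located minimum at ωB97M-V/def2-TZVP//B3LYP-D3(BJ)/ma-def2-SVP (with p functions on hydrogen) in a conductor-like polarizable continuum model of water that comes to 24.3 kcal/mol.

The standard state is the remaining choice among the kinds of energy. Harmonic free energy on this footing has a barrier in free energy (harmonic, 1 M) above the reactant at its lowest located minimum at ωB97M-V/def2-TZVP//B3LYP-D3(BJ)/ma-def2-SVP (with p functions on hydrogen) in a conductor-like polarizable continuum model of water that comes to 24.5 kcal/mol. The low-mode treatment on the same footing has a barrier in free energy (low modes after Grimme, 1 M) above the reactant at its lowest located minimum at ωB97M-V/def2-TZVP//B3LYP-D3(BJ)/ma-def2-SVP (with p functions on hydrogen) in a conductor-like polarizable continuum model of water that comes to 24.3 kcal/mol.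

The geometries now stay fixed and the level of theory changes. Level after level on the same structures (the saddle point and the minima on both sides, from B3LYP-D3(BJ)/ma-def2-SVP (with p functions on hydrogen)), the barrier in electronic energy above the reactant at its lowest located minimum in a conductor-like polarizable continuum model of water reads 20.1 kcal/mol at B3LYP-D3(BJ)/ma-def2-SVP (with p functions on hydrogen), 23.6 kcal/mol at M06-2X/def2-TZVP, 20.0 kcal/mol at PBE0-D3(BJ)/def2-TZVP and 24.9 kcal/mol at ωB97M-V/def2-TZVP.

What remains is the far end of the path, the product with its charge on O7.

The step has a reaction energy in electronic energy between the minima at the two ends of the path at ωB97M-V/def2-TZVP//B3LYP-D3(BJ)/ma-def2-SVP (with p functions on hydrogen) in a conductor-like polarizable continuum model of water that comes to -3.8 kcal/mol. The path shows a reaction energy in electronic energy between the minima at the two ends of the path at B3LYP-D3(BJ)/ma-def2-SVP (with p functions on hydrogen) in a conductor-like polarizable continuum model of water that comes to -5.2 kcal/mol.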